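Which bonds change between the labelled atoms in the step `C/[N:6]=[C:9](\c1ccncc1)[O:1][c:7]1ccccc1>>C[N:6]([C:9](c1ccncc1)=[O:1])[c:7]1ccccc1`, and what barrier does the calculation give for it? The reactant `C/[N:6]=[C:9](/[O:1][c:7]1ccccc1)c1ccncc1` carries a phenyl group on O1, through its ring carbon C7, a methyl group on N6, and a pyridine ring on C9, joined through the ring carbon opposite the ring nitrogen. As drawn, from left to right, this step is a Chapman rearrangement. C9 is the centre of the reactant: it bears O1 by a single bond, N6 by a double bond and the pyridine ring by a single bond. O1 is bonded to C9 and C7, and N6 to C9 and the methyl carbon. The molecule is an aryl imidate with no formal charge on any atom. O1 and N6 are both bonded to C9, so C7 passes between two neighbours of one carbon. C7-O1 breaks and C7-N6 forms, and the phenyl group changes its host atom while keeping all its ring bonds. The two ring carbons next to C7 each bear hydrogen, and the phenyl ring has no substituent. In the same step O1-C9 rises to a double bond and C9-N6 drops to a single bond. The product `C[N:6]([C:9](=[O:1])c1ccncc1)[c:7]1ccccc1` is a tertiary amide, an isomer of the reactant, with the new C7-N6 bond and a carbonyl group at C9: N6 now bears the methyl group, the phenyl group and C9, and O1 bears C9 alone. The pyridine ring and the methyl group keep their places on C9 and N6. Geometries from B3LYP-D3(BJ)/def2-SVP; on them electronic energies in the gas phase, barriers from the reactant at its lowest located minimum. +0.2 kcal/mol: by so much this step's barrier moves from B3LYP/def2-SVP, 40.4 kcal/mol, to B3LYP-D3(BJ)/def2-SVP, 40.6 kcal/mol. That move has a median of -0.3 kcal/mol in its class (102 steps computed alike) and runs from -1.2 kcal/mol to +0.2 kcal/mol in eight of ten: this step lies at the upper edge of that span. The class's median move, -0.3 kcal/mol, is small: what counts on a next step of this class computed alike is the allowance: the barrier at B3LYP/def2-SVP with the median added came within 0.9 kcal/mol of the barrier at B3LYP-D3(BJ)/def2-SVP in eight of ten or more of these steps. For this step too the sum came within the allowance: 40.1 kcal/mol, 0.5 kcal/mol from its barrier at B3LYP-D3(BJ)/def2-SVP.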